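Notes to self on what "the barrier" means for one cycloaddition. Start from the drawings: `[CH2:3]=[O+:2][O-:9].O=C[C:7](Cl)=[CH2:6]>>O=C[C@:7]1(Cl)[O:9][O:2][CH2:3][CH2:6]1`. In `[CH2:3]=[O+:2][O-:9]` the reacting ends are the methylene carbon C3 and the terminal, formally negative oxygen O9, joined through the formally positive O2. In `O=C[C:7](Cl)=[CH2:6]` C6 is an unsubstituted methylene carbon, and C7 bears the chlorine and the formyl group. C3-C6 forms and O9-C7 forms, which closes the five-membered peroxide ring of `O=C[C@@]1(Cl)CCOO1`. The transition state is the exo one, with the formyl group s-cis to the reacting C6-C7 double bond.

The forecaster reasoned that the carbon end of the dipole should seek the methylene end of the alkene. It reasoned that chlorine and the formyl group should make the alkene a willing partner, so the barrier should be low but positive. For the reaction energy the forecaster argued that two new sigma bonds should outweigh the pi bonding given up, and that lost conjugation and the weak oxygen-oxygen bond should temper the release.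

Convention before any energy: unless something else is named, an energy here is an electronic energy at ωB97M-V/def2-TZVP on geometries from B3LYP-D3(BJ)/def2-SVP in the gas phase, and a barrier is counted from the separated molecules. For this saddle point I get a barrier in electronic energy above the separated molecules at ωB97M-V/def2-TZVP//B3LYP-D3(BJ)/def2-SVP in the gas phase that comes to -5.6 kcal/mol. On the barrier height, the blind forecast of 6.0 kcal/mol for the barrier in electronic energy above the separated molecules at ωB97M-V/def2-TZVP//B3LYP-D3(BJ)/def2-SVP in the gas phase came out 11.6 kcal/mol too high. The blind forecast of -49.0 kcal/mol for the reaction energy in electronic energy between the separate, relaxed molecules of the two sides at ωB97M-V/def2-TZVP//B3LYP-D3(BJ)/def2-SVP in the gas phase came out 22.1 kcal/mol too high.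

Now the kinds of energy, one after another. With zero-point energy, going from electronic energy to electronic energy with zero-point energy at B3LYP-D3(BJ)/def2-SVP in the gas phase raises the barrier, counted from the separated molecules, by 1.7 kcal/mol. For the enthalpy, going from electronic energy to enthalpy at B3LYP-D3(BJ)/def2-SVP in the gas phase raises the barrier, counted from the separated molecules, by 1.1 kcal/mol. The harmonic free energy is a different number again: a barrier in free energy (harmonic, 1 atm) above the separated molecules at ωB97M-V/def2-TZVP//B3LYP-D3(BJ)/def2-SVP in the gas phase that comes to 8.1 kcal/mol. Reminder on the Grimme treatment: each vibration's entropy is placed between that of a harmonic oscillator and that of a free rotor, nearer the rotor the softer the vibration, while zero-point energy and enthalpy stay harmonic. Treated that way, the same saddle point has a barrier in free energy (low modes after Grimme, 1 atm) above the separated molecules at ωB97M-V/def2-TZVP//B3LYP-D3(BJ)/def2-SVP in the gas phase that comes to 8.5 kcal/mol. Changing the standard state as well leaves a barrier in free energy (low modes after Grimme, 1 M) above the separated molecules at ωB97M-V/def2-TZVP//B3LYP-D3(BJ)/def2-SVP in the gas phase that comes to 6.6 kcal/mol.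

Last, same geometries with other levels: the barrier in electronic energy above the separated molecules in the gas phase, always with the saddle point and the minima on both sides as optimised at B3LYP-D3(BJ)/def2-SVP, comes to -8.8 kcal/mol at B3LYP-D3(BJ)/def2-SVP, -5.3 kcal/mol at M06-2X/def2-TZVP, -6.6 kcal/mol at PBE0-D3(BJ)/def2-TZVP, -6.0 kcal/mol at ωB97X-D/def2-SVP and -5.6 kcal/mol at ωB97M-V/def2-TZVP.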